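`C1COC([CH2:3]/[CH:9]=[CH:5]\[CH:7]=[CH:1]/[CH:2]=[CH2:6])O1`

What actually differs between these two hydrogen shifts, and what does that one difference do to the step?

The one change is the group on C3: a 1,3-dioxolan-2-yl group in one member, a cyclobutyl group in the other. Everything else in the two molecules is identical. The 1,3-dioxolan-2-yl group is a five-membered ring holding two oxygens, and the cyclobutyl group is a four-membered ring of carbons. Start with the drawn reaction of the 1,3-dioxolan-2-yl member, `C1COC([CH2:3]/[CH:9]=[CH:5]\[CH:7]=[CH:1]/[CH:2]=[CH2:6])O1>>C1COC(/[CH:3]=[CH:9]/[CH:5]=[CH:7]\[CH:1]=[CH:2]/[CH3:6])O1`, and set beside it that of the cyclobutyl member, `C1CC([CH2:3]/[CH:9]=[CH:5]\[CH:7]=[CH:1]/[CH:2]=[CH2:6])C1>>C1CC(/[CH:3]=[CH:9]/[CH:5]=[CH:7]\[CH:1]=[CH:2]/[CH3:6])C1`.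

Now read the labels along the chain. H3 starts on C3 and ends on C6, at the other end of the chain. H3-C3 breaks and H3-C6 forms, and those are the only two bonds that appear or vanish. The double bonds move along the chain: C3-C9, C5-C7 and C1-C2 each rise to a double bond, while C9-C5, C7-C1 and C2-C6 each drop to a single bond. The varied group stands directly on C3, an atom that loses a bond.

That leaves three open questions. What happens to the barrier when the group is exchanged? Does H3 stand differently between C3 and C6 at the saddle point? Where does each reaction end in energy?

Take the barrier to begin with. For the energies that now come in, unless something else is named, an energy here is an electronic energy at ωB97M-V/def2-TZVP on geometries from B3LYP-D3(BJ)/def2-SVP in the gas phase, and a barrier is counted from the reactant at its lowest located minimum. In the calculation, from the cyclobutyl member to the 1,3-dioxolan-2-yl member the barrier in electronic energy above the reactant at its lowest located minimum at ωB97M-V/def2-TZVP//B3LYP-D3(BJ)/def2-SVP in the gas phase goes up by 1.5 kcal/mol, from 26.9 kcal/mol to 28.4 kcal/mol.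

Next come the transition states. The bond orders are of Wiberg's kind, in the IAO basis and the charges are IAO charges, at B3LYP-D3(BJ)/def2-SVP. The transition state is central in both members.

Begin at the carbon that holds the group, where H3 is leaving, and keep its partner C6 in view. How long are H3-C3 and H3-C6 in the 1,3-dioxolan-2-yl member? H3-C6 at the transition state of the 1,3-dioxolan-2-yl member, 1.38 Å, and H3-C3, 1.36 Å, are about the same. At the transition state of the 1,3-dioxolan-2-yl member, H3-C3 and H3-C6 are about equally far along.

And in the cyclobutyl member? H3-C3 at the transition state of the cyclobutyl member, 1.35 Å, is shorter than H3-C6, 1.39 Å. At the transition state of the cyclobutyl member, H3-C3 and H3-C6 are about equally far along.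

Put the two members side by side, with the charges on the reacting atoms included: the two members are about the same in the H3-C6 distance, the H3-C3 distance, the charge on H3, the charge on C3 and the charge on C6, all at the transition state.

Where does the step end? The reaction energy in electronic energy between the separate, relaxed molecules of the two sides at ωB97M-V/def2-TZVP//B3LYP-D3(BJ)/def2-SVP in the gas phase for the 1,3-dioxolan-2-yl member, -0.4 kcal/mol, is higher than that for the cyclobutyl member, -2.7 kcal/mol.

Beside all this stands the comparison from the geometry calculation: the barrier in electronic energy above the reactant at its lowest located minimum at B3LYP-D3(BJ)/def2-SVP in the gas phase for the cyclobutyl member, 20.7 kcal/mol, is lower than that for the 1,3-dioxolan-2-yl member, 22.8 kcal/mol.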